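Student: In `C[C:4](N)([CH:6]=O)[NH:8][CH:7]=O>>[H]/[N:8]=[C:4](\C)N.O=[CH:7][CH:6]=O`, which bonds change, in what sequence, and how high is the barrier?

Let us begin with what the drawn structure `C[C:4](N)([CH:6]=O)[NH:8][CH:7]=O` tells us. C4 is a saturated carbon with four different neighbours: a methyl group, an amino group, the aldehyde carbon C6 and the nitrogen N8. N8 bears one hydrogen and is bonded to C7, a second formyl carbon, which makes this end of the molecule a formamide. The products are `[H]/[N:8]=[C:4](\C)N` and `O=[CH:7][CH:6]=O`. Reading one side against the other gives the list of changes. C6-C7 forms, and that joins the two formyl carbons into the dialdehyde. C4-C6 breaks. N8-C7 breaks. C4-N8 rises to a double bond in the fragment that keeps the methyl and amino groups. The reacting atoms C4, C6, C7 and N8 form a ring of four atoms at the transition state.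

What would one expect from the structures alone? The forecaster reasoned that a four-membered array of bond making and breaking is an unfavourable arrangement, so it expected a high barrier. The forecaster pictured C7 as an electrophilic carbon and thought that C6 would take on carbanion-like character once its link to C4 stretches. The new carbon-carbon bond should therefore start to build while C7 still keeps its nitrogen. The forecaster thought that the nitrogen would depart only afterwards, with the amino group on C4 expected to help the released lone pair settle into the new double bond. From this the forecaster concluded that the path would cross one barrier yet run in two phases. The forecaster judged that the geometry at the saddle would be reorganized but not yet product-like, so it expected a transition state in the middle of the path.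

Now we follow the path itself, and two conventions come first. For the energies, what follows is electronic energy at B3LYP-D3(BJ)/def2-SVP in the gas phase wherever nothing else is named, with each barrier counted from the minimum at the reactant end of the path. For the bonds, by bond order is meant the Wiberg bond order in the IAO basis, by charge the IAO charge.

Start at the reactant end and look at three sides of the ring: at 1% of the stretch of the path in which the bonds change the electronic energy at B3LYP-D3(BJ)/def2-SVP in the gas phase is 18.3 kcal/mol above the minimum at the reactant end of the path, with C6-C7 at 2.54 Å (bond order 0.02), C4-C6 at 1.65 Å (0.86), N8-C7 at 1.39 Å (1.15). Keep your eye on those same three distances and go to the product end, where at 100% of that stretch the energy is 28.7 kcal/mol, with C6-C7 at 1.55 Å (bond order 0.92), C4-C6 at 2.72 Å (0.01), N8-C7 at 2.16 Å (0.21).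

Between these two points lies the top. On its location, the transition state lies at 46% of the stretch of the path in which the bonds change. On the position: the blind forecast that the transition state would be central holds: judged by how far the bond changes have come, the transition state is central.

Next comes the sequence of the bond changes. As for the sequence, along the path N8-C7 lags behind C4-C6. For the new bond and the amide bond: the blind forecast that C6-C7 would change before N8-C7 along the path holds: along the path C6-C7 changes before N8-C7. On the shape of the path: the forecast that the path would run in two stages does not hold: the path has a single stage.

Finally the height you asked about. The calculation gives a barrier in electronic energy above the minimum at the reactant end of the path at B3LYP-D3(BJ)/def2-SVP in the gas phase that comes to 62.3 kcal/mol. On the same geometries the calculation gives a barrier in electronic energy above the minimum at the reactant end of the path at ωB97M-V/def2-TZVP//B3LYP-D3(BJ)/def2-SVP in the gas phase that comes to 66.4 kcal/mol. On the height: the blind forecast of 45.0 kcal/mol for the barrier in electronic energy above the minimum at the reactant end of the path at B3LYP-D3(BJ)/def2-SVP in the gas phase came out 17.3 kcal/mol too low.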